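The forecaster thought at once of a double hydrogen transfer through a ring. I follow that thought before I look at any number.

I start with the structures. Partner A is `N[CH2:7][CH2:1]O`, which bears C1, H1, H7 and C7, and partner B is `[CH:3]#[C:5]N`, which bears C3 and C5. The whole step is `N[C:5]#[CH:3].N[CH2:7][CH2:1]O>>N[CH:5]=[CH2:3].N/[CH:7]=[CH:1]\O`. C1 carries the hydroxyl group and H1. C7 carries an amino group and H7. C5 carries the other amino group, and C3 is the terminal carbon of the triple bond. I go through the bonds. C1-H1 breaks. C7-H7 breaks. C3-H1 forms. C5-H7 forms. Four carbons and two hydrogens make the ring of six reacting atoms.

Now the forecast. The forecaster reasoned that two strong carbon-hydrogen bonds would have to be loosened in one cyclic event, and it expected such a transfer to be costly. It thought that the amino and hydroxyl groups on partner A should make their neighbouring hydrogens easier to hand over. It held that they would also stabilise the developing double bond. The forecaster judged partner B to be an energetic, polarised taker of hydrogen, and it expected this to soften the cost further. Weighing difficulty against help, it guessed its barrier.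

On geometry, the forecaster expected H1 to be passed to C3 more readily than H7 to C5. It pictured C1-H1 as already stretched at the saddle point, and it expected C5-H7 to be still rather long there. The forecaster reasoned that the release of energy would pull the transition state toward the reactants, but it expected the reorganisation to keep it central. Central was its guess.

Now the calculation. I take the geometry before any energy. The saddle point has lengths of 1.62 Å for C5-H7 and 1.31 Å for C3-H1 and 1.22 Å for C7-H7 and 1.37 Å for C1-H1 at the transition state. For reference, the calculation gives C1-H1 measuring 1.10 Å at the reactant end of the path and C5-H7 measuring 1.10 Å at the product end of the path. The mode that carries the system over the top has a single imaginary frequency of 1210i cm-1.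

How far has each bond come? A convention is needed: by bond order is meant the Wiberg bond order in the IAO basis, by charge the IAO charge, at B3LYP-D3(BJ)/def2-SVP. With that fixed, C1-H1 has made 53% of its change in bond order at the transition state, and C5-H7 has made 28% of its change in bond order. Over the whole set, the four forming and breaking bonds have made 40% of their change in bond order on average. The calculation also gives a synchronicity of 0.80 at the transition state.

Now the energy. The convention comes in here: unless something else is named, an energy here is an electronic energy at M06-2X/def2-TZVP on geometries from B3LYP-D3(BJ)/def2-SVP in the gas phase, and a barrier is counted from the complex of the two partners. The calculation gives a barrier of 51.2 kcal/mol in electronic energy above the complex of the two partners at M06-2X/def2-TZVP//B3LYP-D3(BJ)/def2-SVP in the gas phase. For the whole step it gives a reaction energy of -22.4 kcal/mol in electronic energy between the minima at the two ends of the path at M06-2X/def2-TZVP//B3LYP-D3(BJ)/def2-SVP in the gas phase.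

I go guess by guess. On the height of the climb, the blind forecast of 42.0 kcal/mol for the barrier in electronic energy above the complex of the two partners at M06-2X/def2-TZVP//B3LYP-D3(BJ)/def2-SVP in the gas phase came out 9.2 kcal/mol too low. On where the saddle point lies along the path, the blind forecast that the transition state would be central holds: this is a central transition state. On the forming bond at C5, the blind forecast of 1.50 Å for C5-H7 at the transition state came out 0.12 Å too short, which counts as a hit. On the breaking bond at C1, the forecast of 1.42 Å for C1-H1 came out 0.05 Å too long, which counts as a hit.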